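Question: follow the step `CC(=O)/[CH:1]=[N+:6](\C)[CH2-:7].C[C:8]([N+](=O)[O-])=[CH2:4]>>CC(=O)[C@@H:1]1[N:6](C)[CH2:7][CH2:4][C@:8]1(C)[N+](=O)[O-]` from the reactant end to the product end, and state where the transition state lies and in what order the two new bonds change.

Answer: the reacting atoms of `CC(=O)/[CH:1]=[N+:6](\C)[CH2-:7]` come first. C1 carries one hydrogen and the acetyl group, and it is drawn doubly bonded to N6. N6 bears a methyl group and a formal positive charge. C7 is a methylene end attached to N6, and it carries the formal negative charge. C7-N6 is drawn as a single bond on both sides of the arrow. In `C[C:8]([N+](=O)[O-])=[CH2:4]` the double bond joins C4, a methylene end with nothing else on it, to C8, which holds a methyl group and the nitro group.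

As drawn, from left to right, this step is a 1,3-dipolar cycloaddition of an azomethine ylide to an alkene.

C1-C8 and C7-C4 are the two bonds that form. C8-C4 and C1-N6 each drop to a single bond. C1 thus stays bonded to the acetyl group, and C8 to its methyl group and the nitro group. The drawn product `CC(=O)[C@@H]1N(C)CC[C@]1(C)[N+](=O)[O-]` holds a five-membered ring with one nitrogen in it, and every atom of both reactants stays in that molecule.

Unless something else is named, barriers are counted from the complex of the two partners and given in electronic energy, in the gas phase, at B3LYP-D3(BJ)/def2-SVP. By bond order is meant the Wiberg bond order in the IAO basis, by charge the IAO charge.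

Where does the transition state lie on the stretch in which the bonds change? 17% of the stretch of the path in which the bonds change lies before the transition state. And how far have the two forming bonds come there? The two forming bonds have made 16% of their change in bond order at the transition state, on average: by that measure (under 40% early, over 60% late) it is early; where it lies on the way, in per cent of the stretch, is another measure.

The climb to this saddle point comes out as a 1.1 kcal/mol barrier above the complex of the two partners, in electronic energy at B3LYP-D3(BJ)/def2-SVP in the gas phase. Beside it stands a 3.2 kcal/mol barrier above the complex of the two partners, in electronic energy at ωB97M-V/def2-TZVP//B3LYP-D3(BJ)/def2-SVP in the gas phase. The transition state is endo with respect to the nitro group and s-cis at the carbonyl group on C1.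

Now take the distances C1-C8 and C7-C4. 17% of the way along the stretch of the path in which the bonds change, the electronic energy at B3LYP-D3(BJ)/def2-SVP in the gas phase lies 1.1 kcal/mol above the complex of the two partners; C1-C8 measures 2.74 Å (bond order 0.12), C7-C4 measures 2.31 Å (0.29).

Which of C7-C4 and C1-C8 changes first along the path, or do the two change together? Along the path C7-C4 changes before C1-C8. Bond by bond, C7-C4 has made half of its change by 31% of the stretch of the path in which the bonds change, and C1-C8 has made half of its change by 71% of that stretch.

Now read C1-C8 and C7-C4 again, with C1 and C8 as the atoms to watch. 99% of the way along the stretch of the path in which the bonds change, the electronic energy at B3LYP-D3(BJ)/def2-SVP in the gas phase lies 30.5 kcal/mol below the complex of the two partners; C1-C8 measures 1.73 Å (bond order 0.82), C7-C4 measures 1.55 Å (0.97). The point at 99% of that stretch is not the path's end: its energy stands 6.0 kcal/mol above the minimum at the product end of the path. The calculation finds a -36.5 kcal/mol reaction energy between the minima at the two ends of the path, in electronic energy at B3LYP-D3(BJ)/def2-SVP in the gas phase. For steps of this kind the more reliable ωB97M-V/def2-TZVP puts the reaction energy about 9 kcal/mol lower than B3LYP-D3(BJ)/def2-SVP does, which would make it about -46 kcal/mol for this step.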